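Notes for later, starting from the drawing. One partner is `Clc1ccccc1/[CH:3]=[S+:7]/[O-:1]`: a chain of three atoms, C3, S7 and O1, with the formal positive charge on S7 and the formal negative charge on O1. C3 carries one hydrogen and an ortho-chlorophenyl ring, so the aryl group stands directly on one reacting end, while the other end, O1, is bonded to S7 alone. The other partner is `FC(F)(F)[C:9]#[CH:6]`: a triple bond between C9 and C6, with the trifluoromethyl group on C9 and a hydrogen on C6. The two ends of the chain differ and the two ends of the triple bond differ, so two pairings can be drawn.

The substituted carbon at oxygen path is `Clc1ccccc1/[CH:3]=[S+:7]/[O-:1].FC(F)(F)[C:9]#[CH:6]>>FC(F)(F)[C:9]1=[CH:6][C@H:3](c2ccccc2Cl)[S:7][O:1]1`. Here C3-C6 forms and O1-C9 forms. The substituted carbon at carbon path is `Clc1ccccc1/[CH:3]=[S+:7]/[O-:1].FC(F)(F)[C:9]#[CH:6]>>FC(F)(F)[C:9]1=[CH:6][O:1][S:7][C@@H:3]1c1ccccc1Cl`. Here C3-C9 and O1-C6 are the new bonds. In both, C3-S7 drops to a single bond and the triple bond of the alkyne becomes a double bond. Each product is a five-membered ring holding the chain O1, S7, C3 and the two former alkyne carbons. In the first ring the trifluoromethyl group stands on the carbon bonded to O1, and the aryl-bearing C3 is bonded to the carbon with the hydrogen. In the second ring the carbon with the trifluoromethyl group is bonded to C3, so the two substituents end up on adjacent ring atoms.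

From the structures alone, the forecaster reasoned that C3 would be the nucleophilic end of the chain. The forecaster thought that O1 would be the poorer donor end. The forecaster reasoned that the trifluoromethyl group would make the alkyne the electron-poor partner. The main interaction should then run from the occupied orbital of the chain into the empty orbital of the alkyne. That empty orbital should have its larger lobe on C6, since attack there would put negative charge on C9 next to the trifluoromethyl group. The forecaster thought that a C3-C9 bond would bring the aryl ring and the trifluoromethyl group onto adjacent atoms. The C3-C6 pairing would set the aryl ring next to a hydrogen. The forecaster expected that the substituted carbon at oxygen path would have the lower barrier.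

Energies need their footing now: barriers are counted from the separated molecules; unless something else is named they are given in electronic energy, in the gas phase, at ωB97M-V/def2-TZVP//B3LYP-D3(BJ)/def2-SVP. The blind forecast that the substituted carbon at oxygen path would have the lower barrier does not hold: the barrier in electronic energy above the separated molecules at ωB97M-V/def2-TZVP//B3LYP-D3(BJ)/def2-SVP in the gas phase on the substituted carbon at oxygen path, 16.4 kcal/mol, and that on the substituted carbon at carbon path, 16.2 kcal/mol, are about the same. On the size of the gap, the barrier in electronic energy above the separated molecules at ωB97M-V/def2-TZVP//B3LYP-D3(BJ)/def2-SVP in the gas phase of the substituted carbon at carbon path and that of the substituted carbon at oxygen path lie 0.2 kcal/mol apart, which counts as about the same. The substituted carbon at carbon path and the substituted carbon at oxygen path lie too close to name a winner.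

What do the two transition states look like? At each, the reacting atoms form a ring of five atoms: C3, S7, O1, C6 and C9. The pairing of C3 with C6 comes with lengths of 2.24 Å for C3-C6 and 2.10 Å for O1-C9 at the transition state of the substituted carbon at oxygen path. The pairing of C3 with C9 comes with lengths of 2.37 Å for C3-C9 and 1.96 Å for O1-C6 at the transition state of the substituted carbon at carbon path.

How far have these bonds come? The measure needs fixing here: bond orders are Wiberg bond orders in the IAO basis, at B3LYP-D3(BJ)/def2-SVP. The transition state is early in both paths. The two paths are about the same in the mean share of their change in bond order that the two forming bonds have made and the synchronicity, all at the transition state.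

Two contrasts remain. The first concerns the ring compounds themselves, `FC(F)(F)C1=C[C@H](c2ccccc2Cl)SO1` and `FC(F)(F)C1=COS[C@@H]1c1ccccc1Cl`. On that side of the reaction, the reaction energy in electronic energy between the separate, relaxed molecules of the two sides at ωB97M-V/def2-TZVP//B3LYP-D3(BJ)/def2-SVP in the gas phase on the substituted carbon at oxygen path, -57.8 kcal/mol, is higher than that on the substituted carbon at carbon path, -60.3 kcal/mol. One last comparison of barriers: the barrier in electronic energy above the separated molecules at B3LYP-D3(BJ)/def2-SVP in the gas phase on the substituted carbon at carbon path, 5.9 kcal/mol, is lower than that on the substituted carbon at oxygen path, 7.9 kcal/mol.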